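Look with me at the starting molecule, `C/[C:1](C[C:3](=O)[NH:7]N)=[N:5]/O`, and read off what sits around the reacting atoms. C1 carries a methyl group and is doubly bonded to N5, which bears a hydroxyl group. One methylene group links C1 to the carbonyl carbon C3. C3 in turn holds N7, and N7 carries one hydrogen and a terminal amino group.

Now the product, `C[C:1]1([N:5](O)[NH:7]N)C[C:3]1=O`. What has to happen? C3-C1 forms, so C1, the methylene carbon and C3 make up a three-membered ring in the drawn product, with the carbonyl oxygen still on C3. N7-C3 breaks, and N7-N5 forms, so the two-nitrogen fragment leaves the carbonyl carbon and ends up on N5. C1-N5 drops to a single bond. You can trace the four atoms C1, C3, N7 and N5 with your finger: at the saddle point the reacting atoms form a ring of four atoms.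

The saddle point and the minima on both sides of it were optimised at B3LYP-D3(BJ)/def2-SVP, and every other level is applied to those same structures.

What do you want to know next? How high is the barrier of this step? And how much does that number move when the level changes? Before any energy you need the convention: unless something else is named, an energy here is an electronic energy at B3LYP-D3(BJ)/def2-SVP in the gas phase, and a barrier is counted from the minimum at the reactant end of the path.

Take the barriers one level after another. For this rearrangement the calculation finds a 99.7 kcal/mol barrier in electronic energy above the minimum at the reactant end of the path at B3LYP-D3(BJ)/def2-SVP in the gas phase. Next in line stands a 100.0 kcal/mol barrier in electronic energy above the minimum at the reactant end of the path at M06-2X/def2-TZVP//B3LYP-D3(BJ)/def2-SVP in the gas phase. The third level yields a 99.8 kcal/mol barrier in electronic energy above the minimum at the reactant end of the path at ωB97M-V/def2-TZVP//B3LYP-D3(BJ)/def2-SVP in the gas phase.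

And where does the product end of the path lie? At the geometry's own level the step has a reaction energy of 78.2 kcal/mol in electronic energy between the minima at the two ends of the path at B3LYP-D3(BJ)/def2-SVP in the gas phase. The second level returns a reaction energy of 72.2 kcal/mol in electronic energy between the minima at the two ends of the path at M06-2X/def2-TZVP//B3LYP-D3(BJ)/def2-SVP in the gas phase. The third comes out with a reaction energy of 72.8 kcal/mol in electronic energy between the minima at the two ends of the path at ωB97M-V/def2-TZVP//B3LYP-D3(BJ)/def2-SVP in the gas phase.

Now the shifts of the barrier against the geometry's own level, in the same order. In electronic energy in the gas phase, the change from B3LYP-D3(BJ)/def2-SVP to M06-2X/def2-TZVP//B3LYP-D3(BJ)/def2-SVP moves the barrier, counted from the minimum at the reactant end of the path, by 0.4 kcal/mol, which counts as about the same. In electronic energy in the gas phase, the change from B3LYP-D3(BJ)/def2-SVP to ωB97M-V/def2-TZVP//B3LYP-D3(BJ)/def2-SVP moves the barrier, counted from the minimum at the reactant end of the path, by 0.1 kcal/mol, which counts as about the same.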